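Study notes on one step, as drawn: `C[Si](C)(C)[C:5]([CH:9]=[CH2:4])=[CH2:7].C[C:1]#[C:2]C#N>>C[Si](C)(C)[C:5]1=[CH:9][CH2:4][C:2](C#N)=[C:1](C)[CH2:7]1`.

The forecaster thought first of the cyano group: it reasoned that this group would pull density out of the triple bond and lower its empty orbital. As drawn, from left to right, this step is a Diels-Alder reaction with an alkyne as the dienophile. Partner A is `[CH2:4]=[CH:9][C:5](=[CH2:7])[Si](C)(C)C`, which bears C4, C5, C7 and C9, and partner B is `C[C:1]#[C:2]C#N`, which bears C1 and C2.

A quick read of the drawing. The silyl group stands on C5, the methyl group on C1 and the cyano group on C2. C4 and C7 are the two end carbons of the chain of partner A, and the drawn product closes a six-membered ring through C4-C2 and C7-C1, so two bonds form. In the same drawing C9-C5 rises to a double bond, C4-C9 drops to a single bond, C5-C7 drops to a single bond, and C2-C1 drops from triple to double.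

With that pull on the triple bond, the forecaster expected the larger orbital coefficient on C1, the carbon beta to the cyano group. It reasoned that the silyl group would donate modestly, and that C7 would then carry the larger filled-orbital coefficient. The best overlap should therefore join C7 to C1. The forecaster expected the two ends to close unequally because the two pairings would differ. The forecaster pictured C7-C1 as the shorter new bond, and it expected C4-C2 at the cyano-bearing carbon to stay longer. It judged that the methyl group on C1 would damp that split somewhat.

For the barrier, the forecaster reasoned that a plain alkyne with a plain diene would be demanding. It thought the cyano group would reduce that cost substantially, and it thought the silyl group would help a little further. It expected the methyl group on the alkyne to push slightly the other way. The forecaster reasoned that a balance of these three would give the barrier.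

The forecaster expected a strongly exothermic ring closure to place the transition state near the middle of the path. It expected both new bonds to be short of their final lengths and clearly engaged, so it judged the transition state central.

Now to the calculation, starting from the geometry. The path has a single stage. The optimised saddle point has a single imaginary frequency of 416i cm-1. Start at the methyl-bearing end of the alkyne, where the optimised structure has a C7-C1 distance of 2.17 Å at the transition state. The forecast of 2.18 Å for C7-C1 is 0.01 Å longer than the calculated value and counts as a hit. Over at the carbon with the cyano group, the same structure has a C4-C2 distance of 2.46 Å. The forecast of 2.38 Å for C4-C2 is 0.08 Å shorter than the calculated value and counts as a hit. For scale, the closed ring has a C7-C1 distance of 1.51 Å at the product end of the path and a C4-C2 distance of 1.51 Å. Then the motion across the saddle itself: of the stretching of the two forming bonds in the imaginary mode, C7-C1 makes up 64%, and of the stretching of the two forming bonds in the imaginary mode, C4-C2 makes up 36%.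

How far along is the whole change at the saddle? By bond order is meant the Wiberg bond order in the IAO basis, by charge the IAO charge, at B3LYP-D3(BJ)/def2-SVP. The new bonds stand at a C7-C1 bond order of 0.35 at the transition state and a C4-C2 bond order of 0.22. In the chain of partner A the calculation has a C9-C5 bond order of 1.28, a C4-C9 bond order of 1.63 and a C5-C7 bond order of 1.52. The former triple bond comes in with a C2-C1 bond order of 2.31. Put as progress, C7-C1 has made 34% of its change in bond order. For the other new bond, C4-C2 has made 22% of its change in bond order. The two forming bonds have made 28% of their change in bond order on average. The blind forecast that the transition state would be central does not hold: the saddle point is early.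

Energies next. What follows is electronic energy at ωB97M-V/def2-TZVP on geometries from B3LYP-D3(BJ)/def2-SVP in the gas phase, with each barrier counted from the separated molecules, wherever nothing else is named. Reaching the saddle geometry costs each partner something. The electronic distortion energy of partner A at B3LYP-D3(BJ)/def2-SVP in the gas phase, 14.6 kcal/mol, and that of partner B, 15.2 kcal/mol, are about the same. Set against those stands an electronic interaction energy of -14.5 kcal/mol between the two distorted partners at the transition state at B3LYP-D3(BJ)/def2-SVP in the gas phase. Between the two sides of the drawn reaction the calculation has a -66.3 kcal/mol reaction energy in electronic energy between the separate, relaxed molecules of the two sides at ωB97M-V/def2-TZVP//B3LYP-D3(BJ)/def2-SVP in the gas phase. How high, then, is the climb from the separated molecules? The barrier in electronic energy above the separated molecules in the gas phase, always with the saddle point and the minima on both sides as optimised at B3LYP-D3(BJ)/def2-SVP, comes to 15.4 kcal/mol at B3LYP-D3(BJ)/def2-SVP, 18.5 kcal/mol at M06-2X/6-31G(d), 19.6 kcal/mol at ωB97X-D/def2-SVP, 21.9 kcal/mol at ωB97X-D/def2-TZVP and 21.1 kcal/mol at ωB97M-V/def2-TZVP. The blind forecast of 21.0 kcal/mol for the barrier in electronic energy above the separated molecules at ωB97M-V/def2-TZVP//B3LYP-D3(BJ)/def2-SVP in the gas phase lies 0.1 kcal/mol under the calculated value and counts as a hit.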